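Start with the structures as drawn. The methyl member is `C/[N:7]=[C:8](C)/[C:5](C)=[CH:6]\O`, and its product is `C[N:7]1[CH:6](O)[C:5](C)=[C:8]1C`. The chain of reacting atoms reads N7, C8, C5, C6. N7 carries a methyl group, C8 carries a methyl group, and C6 carries a hydroxyl group and a hydrogen. The new bond is C6-N7, which forms and closes a ring. In the drawings C5-C6 drops to a single bond, C8-C5 rises to a double bond, and C8-N7 drops to a single bond. The product ring has four atoms, with one double bond inside it.

The hydrogen member is `C/[N:7]=[C:8](C)/[CH:5]=[CH:6]\O`, going to `C[N:7]1[C@H:6](O)[CH:5]=[C:8]1C`. The one thing changed is the group on C5, a methyl group in one case and a hydrogen in the other. C5 takes no part in the new bond itself. It sits next to C6, which does, and it is one end of the double bond that remains in the ring. Its other neighbour, C8, has a methyl group of its own in both members.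

The forecaster reasoned that a methyl group on C5 would act in two opposing directions. It thought that a more substituted ring double bond would help the product and would take something off the barrier. The forecaster argued that the methyl groups on C5 and C8 would be pushed side by side on the closing ring, and that the groups on N7 and C6 would press in from the other side. It reasoned that the open chain would let the two methyl groups keep apart, so the cost should appear only on closing. The forecaster judged that this cost should outweigh the gain, and it expected the hydrogen member to have the lower barrier by a small gap.

On the energies, unless something else is named, an energy here is an electronic energy at B3LYP-D3/TZVP in the gas phase, and a barrier is counted from the reactant as the data set optimised it on its own. The energies are the RGD1 data set's own, at B3LYP-D3/TZVP; the set assigned each saddle point to its reaction with a trained classifier and reports no path followed from any of them at a DFT level; bond orders and charges are ours, at B3LYP-D3(BJ)/def2-SVP on the data set's geometries. Which of the two closes with what barrier: the blind forecast that the hydrogen member would have the lower barrier does not hold: the barrier in electronic energy at B3LYP-D3/TZVP in the gas phase (above the reactant as the data set optimised it on its own) for the hydrogen member, 46.8 kcal/mol, is higher than that for the methyl member, 45.6 kcal/mol. For the size of the gap, the blind forecast of 1.5 kcal/mol for the gap by which the hydrogen member would lie below the other, both barriers taken in electronic energy at B3LYP-D3/TZVP in the gas phase (above the reactant as the data set optimised it on its own), came out 2.7 kcal/mol too large. In the calculation, the barrier in electronic energy at B3LYP-D3/TZVP in the gas phase (above the reactant as the data set optimised it on its own) of the methyl member lies 1.2 kcal/mol below that of the hydrogen member.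

Now the two saddle points, each with its four reacting atoms in a ring. The bond to ask about is the new one. C6-N7 at the transition state of the hydrogen member, 2.11 Å, and that bond at the transition state of the methyl member, 2.12 Å, are about the same. As for where the saddle point sits between the two sides, the transition state is central in both members. That leaves the product side, where the group on C5 stands on the ring double bond: the reaction energy in electronic energy at B3LYP-D3/TZVP in the gas phase (between the molecules of the two sides, each as the data set optimised it on its own) for the methyl member, 12.9 kcal/mol, is lower than that for the hydrogen member, 20.9 kcal/mol.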